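Look at what the forecaster had on the desk: the structures, the bonds that change, the level and the medium. It had no energy, no length and no bond order from the calculation. You get the same view, so here is the step: `CCO[C:5](CCC/[CH:6]=[CH:9]/[CH:8]=[CH2:7])=[CH2:2]>>CCO[C@:5]12CCC[C@@H:6]1[CH:9]=[CH:8][CH2:7][CH2:2]2`.

As drawn, from left to right, this step is an intramolecular Diels-Alder reaction.

Read the drawing with me. C5 carries the ethoxy group and a double bond to C2. A chain of three methylene carbons ties C5 to C6, and the diene runs from C6 through C9 and C8 to C7. Two bonds form, C7-C2 and C6-C5. C8-C9 rises to a double bond, while C7-C8, C9-C6 and C2-C5 each drop to a single bond. The product carries a five-membered ring fused to a six-membered ring.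

What would someone make of this with structures alone? The forecaster reasoned that the ethoxy group would make the C2-C5 double bond electron rich. It thought the diene would bring no activation of its own. The forecaster concluded that polar help would be small, and it expected the tether to give the main help. It thought the trans ring fusion would force the chain into an awkward arrangement. The forecaster guessed a figure for the barrier from these considerations.

And the two new bonds? The forecaster reasoned that partial positive charge on the dienophile would settle on C5, next to the oxygen. It expected C7-C2 to be clearly the shorter of the two at the transition state. C6-C5 should be noticeably longer, since it would close at the ring junction and carry the developing charge. The forecaster pictured both bonds still long and the diene only partly rehybridized at that point. It expected the transition state to be central.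

That is the reasoning, and now you can open the calculation. How high is the climb? Before you read any energy, note the convention: unless the sentence names something else, read every energy as electronic energy at ωB97M-V/def2-TZVP on geometries from B3LYP-D3(BJ)/def2-SVP in the gas phase and every barrier as measured from the reactant at its lowest located minimum. The calculation gives a 33.5 kcal/mol barrier above the reactant at its lowest located minimum, in electronic energy at ωB97M-V/def2-TZVP//B3LYP-D3(BJ)/def2-SVP in the gas phase. The blind forecast of 28.0 kcal/mol for the barrier in electronic energy above the reactant at its lowest located minimum at ωB97M-V/def2-TZVP//B3LYP-D3(BJ)/def2-SVP in the gas phase turned out 5.5 kcal/mol too low.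

Is there a stop on the way over? The path runs in one stage. The step closes with a reaction energy that comes to -29.1 kcal/mol between the reactant and the product, each at its lowest located minimum, in electronic energy at ωB97M-V/def2-TZVP//B3LYP-D3(BJ)/def2-SVP in the gas phase.

Now go to the top of the climb and take a ruler to it. The optimised structure has C7-C2 measuring 2.11 Å at the transition state. The forecast of 2.12 Å for C7-C2 turned out 0.01 Å too long, which counts as a hit. The other new bond comes out with C6-C5 measuring 2.32 Å. The forecast of 2.48 Å for C6-C5 turned out 0.16 Å too long. For scale, the path ends with C7-C2 measuring 1.54 Å at the product end of the path and C6-C5 measuring 1.54 Å.

Lengths are one measure, and bonding is another. The charges are IAO charges and the bond orders are of Wiberg's kind, in the IAO basis, at B3LYP-D3(BJ)/def2-SVP. The new bonds stand at a C7-C2 bond order of 0.48 at the transition state and a C6-C5 bond order of 0.30. Within the old diene you read a C9-C6 bond order of 1.47, a C8-C9 bond order of 1.41 and a C7-C8 bond order of 1.43. The old double bond of the ethoxy-bearing carbon has a C2-C5 bond order of 1.39.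

Look at the two terminal carbons as well. You start from a charge of -0.42 e on C2 at the reactant end of the path and arrive at a charge of -0.33 e on C2 at the transition state. The diene end goes from a charge of -0.30 e on C7 at the reactant end of the path to a charge of -0.25 e on C7 at the transition state.

How far along the path is this structure, then? C7-C2 has made 47% of its change in bond order, and C6-C5 has made 31% of its change in bond order. The two forming bonds have made 39% of their change in bond order on average. The blind forecast that the transition state would be central does not hold: the transition state is early.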